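`[Pd+:3]<-1(<-[P:6](C)(C)C)(<-[CH:4](=[CH2:1]1)C#N)(<-[P:5](C)(C)C)[c:2]1cc2sc(nc2cc1)NS(=O)(=O)c1ccc(cc1)[N+]([O-])=O>>[Pd+:3]<-1([C@@H:4](C#N)[CH2:1][c:2]21ccc1c(sc(n1)NS(=O)(=O)c1ccc(cc1)[N+](=O)[O-])c2)(<-[P:5](C)(C)C)<-[P:6](C)(C)C`. Walk it from the far end: a nitro group on a benzene ring, a sulfonyl group on that ring, then the sulfonamide nitrogen, which is bonded to the thiazole carbon between sulfur and nitrogen of a benzothiazole. The benzene half of that benzothiazole carries C2, and C2 is bonded to Pd3. Pd3 also holds acrylonitrile side-on through C4 and C1. Keep the labels straight: C1 is the methylene end, and C4 is the carbon bearing the cyano group. The ligands on Pd3 at the start include two trimethylphosphine ligands. OrbMol v2 (a neural network potential) yielded both energies and geometries. The whole bears one positive charge overall, and the counterion was left out. The step is the shift of an aryl carbon from cationic palladium to a bound alkene. In the drawing C2-C1 forms while Pd3-C1 breaks and Pd3-C2 loosens. The earlier and later steps of the cycle were left out. At the start C2 stands across Pd3 from P6, at the end C4 from P5; rearranged forms were not examined. At the start the alkene already lies in the plane of the other ligands, and the cost of turning it from an upright form is not counted. C2 stays on Pd3 at the end in a looser hold, drawn as an arrow.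

The forecaster had the structures, the type of step, the method and a remark on the start, but no number. The forecaster put the aryl carbon C2 onto the unsubstituted methylene end C1 and left the metal on C4, where the electron-withdrawing nitrile could stabilise the metal-carbon bond and the new carbon-carbon bond formed at the less hindered terminus. A cationic metal with an electron-poor alkene seemed to promise a polarised, electrophilic alkene, well suited to migration of the electron-rich aryl group, and the π system of the fused ring looked able to stay in contact with the metal and ease the move. Against that, the forecaster weighed the strongly donating phosphines, which held on tightly and made the metal less electrophilic, along with a tight aryl-phosphine pairing that had to distort, and settled on a moderate barrier. The forecaster judged that trading an alkene π bond and a metal-aryl bond for a carbon-carbon σ bond and a metal-alkyl bond was clearly downhill, though it reasoned that a weak ipso contact and an alkyl unfavourably paired with P5 trimmed the gain. At the saddle point the forecaster pictured the tight forming bond usual for aryl migrations and only a modest stretch of Pd3-C2, with the aryl carbon still held through its π-rich migrating lobe.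

Now the calculation itself. OrbMol v2 aims to copy ωB97M-V/def2-TZVPD, and a small network taught at this level on similar steps corrected its electronic energies. Energies first. Gas-phase electronic energy is meant, measured from the first minimum. It finds a saddle point 3.9 kcal/mol above the start. The barrier rests on a single initial conformer. The guess for the barrier, 16.0 kcal/mol, proved 12.1 kcal/mol too high. The step ends 27.8 kcal/mol below its start. For the end minus the start the forecast stood at -12.0 kcal/mol, 15.8 kcal/mol too high.

Next, the new bond, the one to watch. C2-C1 runs from 2.58 Å in the first minimum to 2.08 Å in the transition structure and to 1.52 Å in the second minimum. The forecast of 2.03 Å for C2-C1 at the transition state came out 0.05 Å too short. Then the carbon that migrates. In the first minimum Pd3-C2 is 2.06 Å, at the saddle point 2.14 Å. On Pd3-C2 at the saddle point the forecaster offered 2.13 Å, which is 0.01 Å too short. On to the alkene carbons. At the saddle point Pd3-C1 reads 2.34 Å; it is 2.40 Å in the first minimum and 2.73 Å in the second minimum. In the first minimum C4-C1 is 1.36 Å, at the transition state 1.42 Å, in the second minimum 1.53 Å. At the transition state Pd3-C4 is 2.15 Å, in the second minimum 2.08 Å. Last, the phosphines. Pd3-P6 goes from 2.42 Å in the first minimum to 2.34 Å at the saddle and to 2.27 Å in the second minimum. Pd3-P5 is 2.30 Å in the first minimum, 2.33 Å at the transition state and 2.40 Å in the second minimum. The angle P6-Pd3-P5 is 95° in the first minimum, 95° in the transition state and 96° in the second minimum.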